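`CC(C)C[C:2]#[N+:9][S-:8].FC(F)(F)[C:1]#[CH:3]`

Bonds to make and break: C2-C3 forms and S8-C1 forms, while C2-N9 and C3-C1, each drawn as a triple bond, stay intact as bonds and end up inside a ring. Nothing breaks outright and no atom leaves. The whole change as written is `CC(C)C[C:2]#[N+:9][S-:8].FC(F)(F)[C:1]#[CH:3]>>CC(C)C[c:2]1[n:9][s:8][c:1](C(F)(F)F)[cH:3]1`.

One partner is `CC(C)C[C:2]#[N+:9][S-:8]`. Its reacting part is an open chain of three atoms, C2, N9 and S8. N9 carries a formal positive charge and S8 a formal negative charge. S8 is the terminal atom of the chain and has nothing else bonded to it. C2 carries the only substituent on this molecule, an isobutyl group, attached through its methylene carbon. That methylene is bonded to a carbon bearing two methyl groups.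

The other partner is `FC(F)(F)[C:1]#[CH:3]`, trifluoropropyne. C1 is its substituted alkyne carbon and bears a trifluoromethyl group. C3 is its terminal alkyne carbon and bears one hydrogen. The two ends of the alkyne differ, so two ring isomers can be drawn from these partners. The one at issue here has the trifluoromethyl group on the ring carbon next to sulfur.

The product is `CC(C)C[c:2]1[n:9][s:8][c:1](C(F)(F)F)[cH:3]1`, an isothiazole with a five-membered ring. Going round the ring: C2, N9, S8, C1, C3, and back to C2. Nitrogen and sulfur are direct neighbours. The isobutyl group stays on C2, which is flanked by N9 and C3. The trifluoromethyl group stays on C1, which is flanked by S8 and C3. C3 keeps its hydrogen and is the ring carbon between the two substituted carbons. The formal charges on N9 and S8 are gone in the product as drawn.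

A card of this reaction's class is counted over 41 reactions that we have computed ourselves, each with a path that joins its two ends; each is, as drawn, a 1,3-dipolar cycloaddition of a nitrile sulfide to an alkyne; all of them are computed here along the path that bonds the substituted carbon of the alkyne to the sulfur end of the dipole, and pair a nitrile sulfide with a terminal alkyne. A barrier counts from the separated molecules; all energies are electronic, at ωB97M-V/def2-TZVP//B3LYP-D3(BJ)/def2-SVP in the gas phase. On the card the middle eight tenths of the barriers run from 5.6 kcal/mol to 11.5 kcal/mol, around a median of 8.4 kcal/mol. The card's test on itself: each member is left out in turn and given the median of the others; the mean absolute error is 1.9 kcal/mol, and 44% of the estimates lie within two kcal/mol. The card's estimate for this reaction, made without it, comes to 8.5 kcal/mol. Calculated, the barrier is 8.0 kcal/mol. That lies inside the span of the card's middle eight tenths. The estimate is 0.5 kcal/mol too high; this miss is smaller than the card's mean error, 1.9 kcal/mol. At the saddle point, C2-C3 measures 2.16 Å to 2.36 Å in eight of ten of the card's reactions, 2.24 Å by the card's estimate and 2.36 Å in the calculation; S8-C1 measures 2.71 Å to 3.32 Å in eight of ten of the card's reactions, 2.85 Å by the card's estimate and 2.74 Å in the calculation. Judged by how far the bond changes have come, the transition state is early.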